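What is on the page before anyone computes anything? The reaction as drawn is `[H]/[N:2]=[CH:8]/[C:1](=C)[C:7](C)=O>>C=[C:1]=[CH:8][NH:2][C:7](C)=O`. On the left, C1 carries a terminal methylene group through a double bond and is joined to two further carbons. One of them is C7, the carbonyl carbon of an acetyl group, with its methyl group and its oxygen. The other is C8, which bears one hydrogen and is double-bonded to N2, and N2 bears one hydrogen of its own. On the right the acetyl group is bonded to N2, and C1 stands between the methylene carbon and C8 in an allene.

What has to change to get from one side to the other? N2-C7 forms and C7-C1 breaks. N2-C8 drops to a single bond, and C8-C1 gains double-bond character. The reacting atoms C1, C8, N2 and C7 make up a ring of four atoms at the transition state.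

What can be argued from this drawing alone? One would expect the lone pair of N2 to reach toward the electrophilic carbon C7. The forecaster reasoned that a nitrogen attacking a carbonyl would be an easier event than the rupture of a carbon-carbon bond. N2-C7 should then run ahead of C7-C1, which was expected to let go only once C7 had turned tetrahedral. The forecaster pictured a path in two stages: addition with ring closure, then C7-C1 lengthening as the allene unfolds. The forecaster judged that the product would trade a carbon-carbon bond and conjugation for an amide and an allene, and that the two sides would be roughly balanced. It concluded that the transition state should lie near the middle of the path. The forecaster assumed that the four-atom ring and the carbon-carbon rupture would be costly, but that the nucleophilic nitrogen and the electrophilic carbonyl would moderate the cost. It guessed a barrier from that balance.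

Before any number can be trusted, what does it count from? Barriers are counted from the minimum at the reactant end of the path; unless something else is named they are given in electronic energy, in the gas phase, at B3LYP-D3(BJ)/def2-SVP. And what does a bond order mean here? The bond orders are of Wiberg's kind, in the IAO basis.

What is there to look at in the molecule along the path? The two distances N2-C7 and C7-C1, with the energy that goes with them. At 24% of the stretch of the path in which the bonds change the electronic energy at B3LYP-D3(BJ)/def2-SVP in the gas phase is 32.8 kcal/mol above the minimum at the reactant end of the path, with N2-C7 at 1.97 Å (bond order 0.24), C7-C1 at 1.67 Å (0.83).

How high is the saddle point itself? The calculation arrives at a 53.6 kcal/mol barrier in electronic energy above the minimum at the reactant end of the path at B3LYP-D3(BJ)/def2-SVP in the gas phase. Beside it stands a 55.7 kcal/mol barrier in electronic energy above the minimum at the reactant end of the path at ωB97M-V/def2-TZVP//B3LYP-D3(BJ)/def2-SVP in the gas phase. On that height: the blind forecast of 32.0 kcal/mol for the barrier in electronic energy above the minimum at the reactant end of the path at B3LYP-D3(BJ)/def2-SVP in the gas phase was 21.6 kcal/mol too low.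

Where on the path does this saddle point lie? The transition state comes at 53% of the stretch of the path in which the bonds change. As to its position, the blind forecast that the transition state would be central holds: judged by how far the bond changes have come, the transition state is central.

Where does each of the two bonds reach the middle of its change? N2-C7 reaches half of its change at 45% of the stretch of the path in which the bonds change. C7-C1 reaches half of its change at 53% of that stretch. The blind forecast that N2-C7 would change before C7-C1 along the path has the numbers leaning its way: they put N2-C7 ahead, though not by enough on every measure for a firm call.

And how many stages does the path have? The forecast that the path would run in two stages does not hold: the path runs in one stage.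

What do the same two bonds look like at the far limit of that stretch, and what is the energy there? At 100% of the stretch of the path in which the bonds change the electronic energy at B3LYP-D3(BJ)/def2-SVP in the gas phase is 19.3 kcal/mol above the minimum at the reactant end of the path, with N2-C7 at 1.43 Å (bond order 1.03), C7-C1 at 2.59 Å (0.02). The point at 100% of that stretch is not the path's end: its energy stands 15.1 kcal/mol above the minimum at the product end of the path. Next comes a reaction energy in electronic energy between the minima at the two ends of the path at B3LYP-D3(BJ)/def2-SVP in the gas phase that comes to 4.2 kcal/mol.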